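`[H]/N=[CH:5]\[C:6](C)=[C:8](\O)[O:9]C`

On C8 sit a hydroxyl group and a methoxy group, the latter bonded through its oxygen O9. The neighbouring C6 bears a methyl group, and C5, bonded to C6, is an imine carbon with one hydrogen and a double bond to a nitrogen that carries a hydrogen. The step as drawn is `[H]/N=[CH:5]\[C:6](C)=[C:8](\O)[O:9]C>>[H]/N=[CH:5]\[O:9]C.C[C:6]#[C:8]O`.

What changes in this step is this: a carbon-oxygen bond forms, a carbon-carbon bond breaks, a carbon-oxygen bond breaks and a carbon-carbon double bond becomes a triple bond; the class of this step holds steps that start from one molecule, taken from a public data set and computed anew, that share one pattern of such changes with it. The sorting looks at the changing bonds and at which of them share an atom, at nothing beyond in the molecule; the members hold up to 10 non-hydrogen atoms.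

What is the starting molecule? `[H]/N=[CH:5]\[C:6](C)=[C:8](\O)[O:9]C` is an open chain in which C6 and C8 are joined by a carbon-carbon double bond, and the imine group stands directly on that double bond at C6.

Which bonds change, and between which atoms? C5-O9 forms, a new bond from the imine carbon to the methoxy oxygen. C6-C5 breaks, and C8-O9 breaks. C8-C6 rises to a triple bond.

What is new in the products? One molecule becomes two. In `[H]/N=[CH:5]\[O:9]C`, C5 bears the methoxy oxygen O9 where it bore C6. In `C[C:6]#[C:8]O`, C6 and C8 are the two ends of a triple bond, with the methyl group on C6 and the hydroxyl group on C8.

What shape do the reacting atoms take at the saddle point? C5, C6, C8 and O9 form a ring of four atoms there.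

Electronic energies in the gas phase, barriers from the minimum at the reactant end of the path; both levels on geometries from B3LYP-D3(BJ)/def2-SVP.

At B3LYP-D3(BJ)/def2-SVP this step's barrier is 94.6 kcal/mol, at ωB97M-V/def2-TZVP 96.2 kcal/mol: a move by +1.6 kcal/mol. The class's own record, 87 steps computed alike: a median move of +0.3 kcal/mol, eight of ten from -4.0 kcal/mol to +4.1 kcal/mol: this step lies inside that span. In the median the class hardly moves, by +0.3 kcal/mol: what matters is the allowance; the barrier at ωB97M-V/def2-TZVP of a next step computed alike is estimated by its barrier at B3LYP-D3(BJ)/def2-SVP with the class's median added, give or take 4.3 kcal/mol: of the steps counted, eight of ten or more bear that out. Left as it stands, this step's 94.6 kcal/mol at B3LYP-D3(BJ)/def2-SVP lies 1.6 kcal/mol from its barrier at ωB97M-V/def2-TZVP; once the median is added the distance is 1.3 kcal/mol (the sum: 94.9 kcal/mol): within the allowance. This step is one of the 87 steps counted.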